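Start with the ring of four reacting atoms at the saddle point of `[H]/N=[C:4](/[C:9](C)=[C:3](C)C)[NH:5]C>>C[C:9]([C:3](C)(C)[NH:5]C)=[C:4]=N`: N5, C4, C9 and C3. What do you see on the left? In `[H]/N=[C:4](\[NH:5]C)[C:9](C)=[C:3](C)C`, C4 carries three partners: N5 with its methyl group and its hydrogen, a second nitrogen joined by a double bond, and C9. C9 bears a methyl group and is double-bonded to C3, and C3 bears two methyl groups. Now the right side. In `C[NH:5][C:3](C)(C)[C:9](C)=[C:4]=N`, N5 stands on C3, and C4 sits between C9 and the second nitrogen, with a double bond to each.

So which bonds change? N5-C3 forms and N5-C4 breaks. C9-C3 drops to a single bond, and C4-C9 rises to a double bond. You can read the step as N5 moving from one end of the chain C4, C9, C3 to the other end.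

Where do the structures come from? The saddle point and the minima on both sides were optimised at B3LYP-D3(BJ)/def2-SVP, and each other level you meet today is a single point on those structures. That leaves two questions open. How high is the barrier at the level of the geometry? And by how much does the number differ at the other levels?

What follows is electronic energy at B3LYP-D3(BJ)/def2-SVP in the gas phase wherever nothing else is named, with each barrier counted from the minimum at the reactant end of the path. For this migration of N5, the calculation finds a barrier in electronic energy above the minimum at the reactant end of the path at B3LYP-D3(BJ)/def2-SVP in the gas phase that comes to 57.9 kcal/mol. Across the whole step you get a 20.4 kcal/mol reaction energy in electronic energy between the minima at the two ends of the path at B3LYP-D3(BJ)/def2-SVP in the gas phase.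

What does B3LYP/def2-SVP say for the same structures? This single point gives a barrier in electronic energy above the minimum at the reactant end of the path at B3LYP/def2-SVP//B3LYP-D3(BJ)/def2-SVP in the gas phase that comes to 58.3 kcal/mol. Beside it stands a 21.0 kcal/mol reaction energy in electronic energy between the minima at the two ends of the path at B3LYP/def2-SVP//B3LYP-D3(BJ)/def2-SVP in the gas phase. And the shift? In electronic energy in the gas phase, the change from B3LYP-D3(BJ)/def2-SVP to B3LYP/def2-SVP//B3LYP-D3(BJ)/def2-SVP moves the barrier, counted from the minimum at the reactant end of the path, by 0.4 kcal/mol, which counts as about the same.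

Now take a different basis set, with M06-2X/def2-TZVP. Here you read a barrier in electronic energy above the minimum at the reactant end of the path at M06-2X/def2-TZVP//B3LYP-D3(BJ)/def2-SVP in the gas phase that comes to 59.5 kcal/mol. For the two ends of the step there is a 17.1 kcal/mol reaction energy in electronic energy between the minima at the two ends of the path at M06-2X/def2-TZVP//B3LYP-D3(BJ)/def2-SVP in the gas phase. What is the shift this time? In electronic energy in the gas phase, the change from B3LYP-D3(BJ)/def2-SVP to M06-2X/def2-TZVP//B3LYP-D3(BJ)/def2-SVP raises the barrier, counted from the minimum at the reactant end of the path, by 1.6 kcal/mol.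

What does ωB97M-V/def2-TZVP say for the same structures? This single point comes out with a barrier in electronic energy above the minimum at the reactant end of the path at ωB97M-V/def2-TZVP//B3LYP-D3(BJ)/def2-SVP in the gas phase that comes to 58.5 kcal/mol. Next to it you have a 17.9 kcal/mol reaction energy in electronic energy between the minima at the two ends of the path at ωB97M-V/def2-TZVP//B3LYP-D3(BJ)/def2-SVP in the gas phase. One more shift to read: in electronic energy in the gas phase, the change from B3LYP-D3(BJ)/def2-SVP to ωB97M-V/def2-TZVP//B3LYP-D3(BJ)/def2-SVP moves the barrier, counted from the minimum at the reactant end of the path, by 0.6 kcal/mol, which counts as about the same.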